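`O=[c:3]1[o:4][c:9](-c2ccncc2)[n:7][s:8]1>>O=[C:3]=[O:4].c1cc([C:9]#[N+:7][S-:8])ccn1`

`O=[c:3]1[o:4][c:9](-c2ccccc2Cl)[n:7][s:8]1>>O=[C:3]=[O:4].Clc1ccccc1[C:9]#[N+:7][S-:8]`

As drawn, from left to right, either reaction is a loss of carbon dioxide from a 1,3,4-oxathiazol-2-one to a nitrile sulfide.

The single change between the two structures is the group on C9: the 4-pyridyl member carries a 4-pyridyl group there, the 2-chlorophenyl member a 2-chlorophenyl group. Each reactant is a five-membered heterocycle whose ring holds two carbons, one oxygen, one nitrogen and one sulfur. Going round the ring from the carbonyl carbon C3, the atoms are O4, C9, N7 and S8, and S8 closes back onto C3. In both reactions two ring bonds break, C9-O4 and S8-C3, and no new bond between separate atoms forms. The varied group stands directly on C9, an atom that gives up its bond to O4. In the 4-pyridyl group the ring nitrogen lies opposite the carbon bonded to C9; in the 2-chlorophenyl group the chlorine stands on the ring carbon next to the one bonded to C9. One product holds C3, O4 and the carbonyl oxygen: carbon dioxide, common to both reactions, with C3-O4 drawn as a double bond. The other is a nitrile sulfide that keeps its member's group on C9, drawn with C9-N7 as a triple bond, a positive formal charge on N7 and a negative one on S8.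

Both levels are asked on one set of geometries, optimised at B3LYP-D3(BJ)/def2-SVP; for either member a barrier is the height above the reactant at its lowest located minimum; gaps of 1.0 kcal/mol or less are left uncalled; every barrier below is an electronic energy in the gas phase. At M06-2X/def2-TZVP, the 4-pyridyl member has a barrier of 41.9 kcal/mol and the 2-chlorophenyl member one of 37.4 kcal/mol, a gap of 4.5 kcal/mol with the 2-chlorophenyl member as the lower. For the 4-pyridyl member the barrier at ωB97M-V/def2-TZVP is 43.1 kcal/mol, for the 2-chlorophenyl member it is 38.3 kcal/mol; the gap is 4.8 kcal/mol, and the lower barrier is the 2-chlorophenyl member's. Between M06-2X/def2-TZVP and ωB97M-V/def2-TZVP the two barriers move by +1.2 kcal/mol (the 4-pyridyl member) and +0.9 kcal/mol (the 2-chlorophenyl member); with its sign, as the 2-chlorophenyl member's barrier less the 4-pyridyl member's, the gap reads -4.5 kcal/mol and then -4.8 kcal/mol: a move of 0.3 kcal/mol. With 189 pairs of 157 reactions of this class counted, the median size of a barrier's move is 1.1 kcal/mol, that of a gap's move 0.1 kcal/mol; 0.3 kcal/mol or less holds for eight of ten gaps; the order that is called at M06-2X/def2-TZVP, in 97 pairs, stands at ωB97M-V/def2-TZVP in 96, is turned round in none and is too close to call in 1; the count holds this pair too. When a further pair of the class is taken up, what the gap is at M06-2X/def2-TZVP serves as the estimate at ωB97M-V/def2-TZVP, and 0.3 kcal/mol is what eight of ten keep within; the barriers themselves move at least twice as far: 1.1 kcal/mol in the median against 0.1 kcal/mol; how true either level is lies outside these numbers. Worked on this pair: a move of 0.3 kcal/mol, within the 0.3 kcal/mol that eight of ten keep; the order of the two holds, with the 2-chlorophenyl member the lower at M06-2X/def2-TZVP as at ωB97M-V/def2-TZVP.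

How often such an estimate holds was counted on some computed cases of the class; for further cases it may hold less often.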